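`[N:3](=[CH:7]/c1c(cccc1)-n1cccc1)/c1ccc(F)cc1.C/[CH:5]=[CH:9]/[N:8]1[C@H]([C:4]([OH:2])=O)CCC1`

Notes to self on this step, structures first. In the substrate, the imine nitrogen N3 carries a fluorophenyl ring, and the imine carbon C7 carries a phenyl ring with a pyrrolyl group at its ortho position. In the propanal proline enamine, C5 carries a methyl group, C9 is bonded to the ring nitrogen N8, and the carboxylic acid on the proline ring holds C4, O2 and H2.

Drawn out: `[N:3](=[CH:7]/c1c(cccc1)-n1cccc1)/c1ccc(F)cc1.C/[CH:5]=[CH:9]/[N:8]1[C@H]([C:4]([OH:2])=O)CCC1>>Fc1ccc([NH:3][C@H:7]([C@@H:5](C)/[CH:9]=[N+:8]2\[C@@H](CCC2)[C:4](=O)[O-:2])c2ccccc2-n2cccc2)cc1`.

The change drawn is an addition of a proline enamine to an imine.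

Two bonds form, C7-C5 and N3-H2, and one breaks, H2-O2. C9-C5 and N3-C7 each drop to a single bond, and N8-C9 becomes a double bond. In the product N8 carries the positive charge and O2 the negative one.

The forecaster pictured a cyclic arrangement in which the acid gives H2 to N3 as C5 attacks C7. The forecaster reasoned that the attraction between the acid and N3 and the dispersion attraction should offset much of the intrinsic barrier. The barrier over the isolated molecules should be the remainder after that offset.

For the energy of the step, the forecaster thought that exchanging two pi bonds for a carbon-carbon sigma bond should be favorable, and that N3-H2 should partly repay the loss of H2-O2. It reasoned that the separation of charge in the gas phase should remove part of that driving force. The forecaster expected a downhill step on balance.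

Now the energies. The scale is gas-phase electronic energy, from the separated molecules, if nothing else is said. The energies and coordinates were computed with OrbMol v2, which is a neural network potential.

The computation yields an 8.4 kcal/mol barrier in electronic energy above the separated molecules. The blind forecast of 4.0 kcal/mol for the barrier in electronic energy above the separated molecules lies 4.4 kcal/mol under the calculated value. A single starting conformer underlies the barrier.

Next kind of energy. Treating low modes after Grimme means placing each vibration's entropy between that of a harmonic oscillator and that of a free rotor, closer to the rotor the softer the vibration, while zero-point energy and enthalpy stay harmonic. The barrier from the separate molecules rises by 16.5 kcal/mol as free energy (298 K, 1 atm, low modes after Grimme) replaces electronic energy. That makes a 24.9 kcal/mol barrier in free energy above the separate molecules.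

How much does the zero of the count matter? The electronic barrier is 11.0 kcal/mol higher from the complex of both partners than from the isolated molecules. Here the computation gives a 19.4 kcal/mol barrier in electronic energy above the complex of both partners. Its free-energy counterpart is a 22.4 kcal/mol barrier in free energy above the partners' complex.

Last, the product side. This step has a reaction energy of -2.1 kcal/mol in electronic energy from one end of the path to the other (a count that starts at the reactant complex). It also has a reaction energy of -13.1 kcal/mol in electronic energy between the separated, relaxed molecules of both sides. The blind forecast of -9.0 kcal/mol for the reaction energy in electronic energy between the isolated, relaxed molecules of both sides lies 4.1 kcal/mol over the calculated value. The potential stands in for ωB97M-V/def2-TZVPD. To agree with DFT on similar steps, the energy of the saddle point was lowered by three tenths of a kcal/mol. Zero-point energy is missing from the electronic energies, while a hydrogen moves in this step.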